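Student: How high is the barrier of this cycloaddition, and does the answer depend on how I ask?

Look at the drawn molecules to begin with. The diene `[CH2:2]=[CH:8][C:7](=[CH2:3])CC` has its two methylene ends at C2 and C3, and the ethyl group sits on the inner carbon C7, next to C3. The partner `O=C1[CH:9]=[CH:4]CO1` is a ring of five atoms, a lactone. Its double bond joins C9, which is bonded to the carbonyl carbon, and C4, which is bonded to the ring's methylene group. The bonds C2-C9 and C3-C4 form. In the product `CC[C:7]1=[CH:8][CH2:2][C@@H:9]2C(=O)OC[C@@H:4]2[CH2:3]1` a ring of six carbons is thereby fused to the lactone. The sole remaining carbon-carbon double bond is drawn between C7 and C8. The reacting atoms make a ring of six at the transition state, and the path is the endo one.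

What would one say with the structures alone? The forecaster reasoned that the ethyl group should help the diene slightly and that the carbonyl group should help the lactone. It thought that the way the ends pair up here should add somewhat to the barrier, which is probably mistaken, since joining C3 to the lactone's β carbon C4 is the usually favoured pairing. The forecaster expected much energy to be set free when two pi bonds become two sigma bonds. It reasoned that the fused lactone would take something away from that release.

Now a convention is needed: energies are given in electronic energy at ωB97M-V/def2-TZVP//B3LYP-D3(BJ)/def2-SVP in the gas phase, unless something else is named, and a barrier is counted from the separated molecules. For the saddle point the calculation gives a barrier of 19.5 kcal/mol in electronic energy above the separated molecules at ωB97M-V/def2-TZVP//B3LYP-D3(BJ)/def2-SVP in the gas phase. The blind forecast of 21.0 kcal/mol for the barrier in electronic energy above the separated molecules at ωB97M-V/def2-TZVP//B3LYP-D3(BJ)/def2-SVP in the gas phase came out 1.5 kcal/mol too high, which counts as a hit. The product side comes out with a -44.5 kcal/mol reaction energy in electronic energy between the separate, relaxed molecules of the two sides at ωB97M-V/def2-TZVP//B3LYP-D3(BJ)/def2-SVP in the gas phase. On the energy of reaction, the blind forecast of -38.0 kcal/mol for the reaction energy in electronic energy between the separate, relaxed molecules of the two sides at ωB97M-V/def2-TZVP//B3LYP-D3(BJ)/def2-SVP in the gas phase came out 6.5 kcal/mol too high.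

Your second question concerns the same geometries at other levels: with the saddle point and the minima on both sides kept as optimised at B3LYP-D3(BJ)/def2-SVP, the barrier in electronic energy above the separated molecules in the gas phase comes to 12.5 kcal/mol at B3LYP-D3(BJ)/def2-SVP, 12.0 kcal/mol at B3LYP-D3(BJ)/6-31G(d), 14.2 kcal/mol at PBE0-D3(BJ)/def2-TZVP, 20.5 kcal/mol at ωB97X-D/def2-TZVP and 19.5 kcal/mol at ωB97M-V/def2-TZVP. Against the level of the geometry itself, going from B3LYP-D3(BJ)/def2-SVP to B3LYP-D3(BJ)/6-31G(d)//B3LYP-D3(BJ)/def2-SVP, in electronic energy in the gas phase, moves the barrier, counted from the separated molecules, by 0.5 kcal/mol, which counts as about the same. Next, going from B3LYP-D3(BJ)/def2-SVP to PBE0-D3(BJ)/def2-TZVP//B3LYP-D3(BJ)/def2-SVP, in electronic energy in the gas phase, raises the barrier, counted from the separated molecules, by 1.7 kcal/mol. Then, going from B3LYP-D3(BJ)/def2-SVP to ωB97X-D/def2-TZVP//B3LYP-D3(BJ)/def2-SVP, in electronic energy in the gas phase, raises the barrier, counted from the separated molecules, by 8.0 kcal/mol.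

The medium comes at the end. For toluene, going from the gas phase to a conductor-like polarizable continuum model of toluene at B3LYP-D3(BJ)/def2-SVP, in electronic energy, moves the barrier, counted from the separated molecules, by 0.3 kcal/mol, which counts as about the same, and going from the gas phase to the SMD (solvation model based on density) continuum model of toluene at B3LYP-D3(BJ)/def2-SVP, in electronic energy, moves the barrier, counted from the separated molecules, by 0.8 kcal/mol, which counts as about the same. For acetonitrile, going from the gas phase to a conductor-like polarizable continuum model of acetonitrile at B3LYP-D3(BJ)/def2-SVP, in electronic energy, moves the barrier, counted from the separated molecules, by 0.4 kcal/mol, which counts as about the same, and going from the gas phase to the SMD (solvation model based on density) continuum model of acetonitrile at B3LYP-D3(BJ)/def2-SVP, in electronic energy, moves the barrier, counted from the separated molecules, by 0.6 kcal/mol, which counts as about the same.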